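`C[C@@]1([N+](=O)[O-])C[C@@H:8]2[C:7](=O)[O:9][C@H:2]1[CH:4]=[CH:5]2`

Let's start with what the board shows us. C2 carries the ring oxygen O9, and its other neighbours are C4 and a quaternary carbon bearing a methyl group and a nitro group. C8 carries the carbonyl carbon C7, and its other neighbours are C5 and a methylene group. C4 and C5 are the two alkene carbons, and they link C2 to C8.

We write the step out in full: `C[C@@]1([N+](=O)[O-])C[C@@H:8]2[C:7](=O)[O:9][C@H:2]1[CH:4]=[CH:5]2>>O=[C:7]=[O:9].C[C@@]1([N+](=O)[O-])C[CH:8]=[CH:5][CH:4]=[CH:2]1`.

As drawn, from left to right, this step is a retro-Diels-Alder loss of carbon dioxide from the bicyclic adduct of a 2-pyrone and an alkene.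

Reading across the arrow, we see C8-C7 and C2-O9 break. C8-C5 and C4-C2 each rise to a double bond. C5-C4 drops to a single bond, and O9-C7 gains double-bond character.

How high should this climb be, and how much energy should come back? From the structures one would expect the cost to lie in breaking two sigma bonds. The forecaster judged that the step should release energy. It reasoned that the bicyclic framework would relax and that carbon dioxide and the new diene would repay the bonds lost.

Now we need a convention for our energies: barriers are counted from the reactant at its lowest located minimum; unless something else is named they are given in electronic energy, in the gas phase, at ωB97M-V/def2-TZVP//B3LYP-D3(BJ)/def2-SVP. On that footing, the climb to the saddle point is a barrier in electronic energy above the reactant at its lowest located minimum at ωB97M-V/def2-TZVP//B3LYP-D3(BJ)/def2-SVP in the gas phase that comes to 39.2 kcal/mol. The blind forecast of 32.0 kcal/mol for the barrier in electronic energy above the reactant at its lowest located minimum at ωB97M-V/def2-TZVP//B3LYP-D3(BJ)/def2-SVP in the gas phase lies 7.2 kcal/mol under the calculated value.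

Let's now walk through the kinds of energy, beginning from that bare electronic value. Zero-point energy is the vibrational energy that a molecule keeps even in its lowest state. Including it, we write a barrier in electronic energy with zero-point energy above the reactant at its lowest located minimum at ωB97M-V/def2-TZVP//B3LYP-D3(BJ)/def2-SVP in the gas phase that comes to 36.6 kcal/mol. Enthalpy gives a barrier in enthalpy above the reactant at its lowest located minimum at ωB97M-V/def2-TZVP//B3LYP-D3(BJ)/def2-SVP in the gas phase that comes to 37.0 kcal/mol. Then we reach a barrier in free energy (harmonic, 1 atm) above the reactant at its lowest located minimum at ωB97M-V/def2-TZVP//B3LYP-D3(BJ)/def2-SVP in the gas phase that comes to 36.3 kcal/mol. Treating the low modes differently, we have a barrier in free energy (low modes after Grimme, 1 atm) above the reactant at its lowest located minimum at ωB97M-V/def2-TZVP//B3LYP-D3(BJ)/def2-SVP in the gas phase that comes to 36.3 kcal/mol. The standard state comes next, and we write a barrier in free energy (harmonic, 1 M) above the reactant at its lowest located minimum at ωB97M-V/def2-TZVP//B3LYP-D3(BJ)/def2-SVP in the gas phase that comes to 36.3 kcal/mol. Both changes applied at once give a barrier in free energy (low modes after Grimme, 1 M) above the reactant at its lowest located minimum at ωB97M-V/def2-TZVP//B3LYP-D3(BJ)/def2-SVP in the gas phase that comes to 36.3 kcal/mol.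

Next we leave the structures alone and change only the method. Keeping the structures of the saddle point and of the minima on both sides as B3LYP-D3(BJ)/def2-SVP gave them, the barrier in electronic energy above the reactant at its lowest located minimum in the gas phase is 32.1 kcal/mol at B3LYP-D3(BJ)/def2-SVP, 31.8 kcal/mol at B3LYP/6-31G(d), 39.1 kcal/mol at M06-2X/6-311+G(d,p), 39.6 kcal/mol at M06-2X/def2-TZVP and 39.2 kcal/mol at ωB97M-V/def2-TZVP. We can take the shifts one by one. In electronic energy in the gas phase, the change from B3LYP-D3(BJ)/def2-SVP to B3LYP/6-31G(d)//B3LYP-D3(BJ)/def2-SVP moves the barrier, counted from the reactant at its lowest located minimum, by 0.3 kcal/mol, which counts as about the same. In electronic energy in the gas phase, the change from B3LYP-D3(BJ)/def2-SVP to M06-2X/6-311+G(d,p)//B3LYP-D3(BJ)/def2-SVP raises the barrier, counted from the reactant at its lowest located minimum, by 7.0 kcal/mol. In electronic energy in the gas phase, the change from B3LYP-D3(BJ)/def2-SVP to M06-2X/def2-TZVP//B3LYP-D3(BJ)/def2-SVP raises the barrier, counted from the reactant at its lowest located minimum, by 7.5 kcal/mol.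

Where does the step lead? The path ends at a reaction energy of -7.9 kcal/mol in electronic energy between the minima at the two ends of the path at ωB97M-V/def2-TZVP//B3LYP-D3(BJ)/def2-SVP in the gas phase. We also note a reaction energy of -11.2 kcal/mol in electronic energy between the minima at the two ends of the path at B3LYP-D3(BJ)/def2-SVP in the gas phase. Full separation gives a reaction energy of -4.3 kcal/mol in electronic energy between the separate, relaxed molecules of the two sides at ωB97M-V/def2-TZVP//B3LYP-D3(BJ)/def2-SVP in the gas phase. The blind forecast of -12.0 kcal/mol for the reaction energy in electronic energy between the separate, relaxed molecules of the two sides at ωB97M-V/def2-TZVP//B3LYP-D3(BJ)/def2-SVP in the gas phase lies 7.7 kcal/mol under the calculated value.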